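The methyl member: `C[C:6](C)=[O+:1][O-:5].C[OH:3]>>C[C:6](C)([O:1][OH:5])[O:3]C`. The hydrogen member: `C[C:6](C)=[O+:1][O-:5].[OH2:3]>>C[C:6](C)([O:1][OH:5])[OH:3]`.

The pair shown is made of two reactions of a single class: each time, from left to right as drawn, an addition of the O-H bond of a single water or alcohol molecule across a carbonyl oxide, computed in the gas phase.

One group separates the two: the methyl member has a methyl group on O3 where the hydrogen member has a hydrogen. On the left of each arrow stand two molecules. One is the same carbonyl oxide in both, with C6 double-bonded to O1, O5 bonded to O1, and the formal charges on O1 and O5. The other is methanol in the methyl member and water in the hydrogen member. On the right stands one neutral molecule, in which C6 carries O3 and O1, O5 sits on O1, and the former H3 sits on O5. In both members C6-O3 and O5-H3 form, O3-H3 breaks, and C6-O1 drops to a single bond. The changed group sits on O3 on both sides. O3 is bonded to H3 on the left and to C6 on the right, so the group stands directly on an atom whose bonds change.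

What is compared throughout is the electronic reaction energy in the gas phase; the structures of reactants and products were optimised once, at B3LYP-D3(BJ)/def2-SVP, and both levels use them; for both members the reaction energy is taken between the separate, relaxed molecules of the two sides, right-hand side less left-hand side; lower means more negative or less positive, and a lower member is named only where the two differ by more than 1.0 kcal/mol. At B3LYP-D3(BJ)/def2-SVP the methyl member shows a reaction energy of -43.7 kcal/mol, the hydrogen member one of -44.1 kcal/mol, 0.4 kcal/mol from each other: no lower member is named. The methyl member has a reaction energy of -43.8 kcal/mol at ωB97M-V/def2-TZVP, the hydrogen member one of -42.4 kcal/mol; the difference comes to 1.4 kcal/mol, and the lower value belongs to the methyl member. On paper, the hydrogen member's reaction forwards and the methyl member's backwards add up to an exchange, whose energy is the hydrogen member's reaction energy less the methyl member's. The step from B3LYP-D3(BJ)/def2-SVP to ωB97M-V/def2-TZVP changes the reaction energy of the methyl member by -0.1 kcal/mol and that of the hydrogen member by +1.7 kcal/mol; that takes the difference from -0.4 kcal/mol to +1.4 kcal/mol: a change of 1.8 kcal/mol. For 156 counted pairs from 119 reactions of the class, a reaction energy shifts by 1.4 kcal/mol in the median, a difference by 1.1 kcal/mol (sizes only); eight in ten differences change by 1.8 kcal/mol at most; for the 99 pairs that can be ranked at B3LYP-D3(BJ)/def2-SVP, the ranking at ωB97M-V/def2-TZVP is the same in 85, reversed in 1 and too close to call in 13; this pair was itself counted for the class. In the case of one more pair from this class, the difference at B3LYP-D3(BJ)/def2-SVP is kept as the estimate at ωB97M-V/def2-TZVP, with 1.8 kcal/mol either way covering eight cases out of ten; of the 99 ranked pairs the ranking survives in 85; single reaction energies are shifted more, but less than twice as much: 1.4 kcal/mol against 1.1 kcal/mol in the median; the accuracy of either level is not what these counts test. This pair: a change of 1.8 kcal/mol in the difference, within the 1.8 kcal/mol that covers eight pairs in ten; and a ranking is possible at ωB97M-V/def2-TZVP (the methyl member lower) but not at B3LYP-D3(BJ)/def2-SVP.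

How often such an estimate holds was counted on some computed cases of the class; for further cases it may hold less often.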